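For my own later use, what the forecaster could see: the structures, the bonds that change, the level, the medium and what was asked. It could see no number from the calculation, and everything it said had to come from the drawing.

Here is the drawing: `C/[N+:9]([CH2-:1])=[CH:3]/C.C[C:8]#[C:6]C=O>>C[N:9]1[CH2:1][C:6](C=O)=[C:8](C)[C@H:3]1C`. The step drawn here, read from left to right, is a 1,3-dipolar cycloaddition of an azomethine ylide to an alkyne. Partner A is `[CH2-:1]/[N+:9](C)=[CH:3]\C`, which bears C1, C3 and N9, and partner B is `C[C:8]#[C:6]C=O`, which bears C6 and C8.

Reading it off, atom by atom. In partner A, C1 is a methylene end with the formal negative charge, N9 has the formal positive charge and a methyl group, and C3 is double-bonded to N9 and carries a methyl group of its own. In partner B, the triple bond C8-C6 has a methyl group on C8 and the aldehyde group on C6. Two bonds form, C3-C8 and C1-C6, and they close a five-membered ring made of N9, C1, C6, C8 and C3. C3-N9 drops to a single bond, and C8-C6 drops to a double bond.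

The forecaster reasoned that the aldehyde on C6 would polarise the triple bond, but mistook C6 for the electron-poor end, which is in fact C8, the carbon β to the aldehyde. It expected C1 to be the carbanion-like end and, on that mistaken premise, C6 its natural match. The forecaster expected C1-C6 to carry the charge transfer and to be a well-developed partial bond at the transition state. C3-C8 should stay considerably longer, since it would join the two methyl-bearing ends. The forecaster reasoned that a reactive dipole and an activated alkyne should meet readily, and it guessed a figure for the barrier from that. The forecaster concluded that the transition state should be early, since it expected an exothermic step turning a high-energy ylide into a neutral amine.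

Now the calculation, starting with the height of the step. Here the level is ωB97M-V/def2-TZVP//B3LYP-D3(BJ)/def2-SVP in the gas phase, energies are told in electronic energy with zero-point energy and a barrier is measured from the separated molecules, save where something else is named. The saddle point comes with a barrier of 4.1 kcal/mol above the complex of the two partners, in electronic energy with zero-point energy at ωB97M-V/def2-TZVP//B3LYP-D3(BJ)/def2-SVP in the gas phase. The same saddle point carries a barrier of -2.1 kcal/mol above the separated molecules, in electronic energy with zero-point energy at ωB97M-V/def2-TZVP//B3LYP-D3(BJ)/def2-SVP in the gas phase. The blind forecast of 12.0 kcal/mol for the barrier in electronic energy with zero-point energy above the separated molecules at ωB97M-V/def2-TZVP//B3LYP-D3(BJ)/def2-SVP in the gas phase came out 14.1 kcal/mol too high. The minus sign means that the saddle point lies below the separated molecules, which first bind to a complex 6.2 kcal/mol below them.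

From reactants to product, the calculation has a -83.8 kcal/mol reaction energy between the separate, relaxed molecules of the two sides, in electronic energy with zero-point energy at ωB97M-V/def2-TZVP//B3LYP-D3(BJ)/def2-SVP in the gas phase.

Next, the orbitals of the two molecules. The frontier levels sit with the HOMO of partner A at -4.1 eV at B3LYP-D3(BJ)/def2-SVP and the LUMO of partner B at -1.8 eV at B3LYP-D3(BJ)/def2-SVP. Of the two possible pairings, the gap from the HOMO of partner A to the LUMO of partner B at B3LYP-D3(BJ)/def2-SVP, 2.3 eV, is smaller than the gap from the HOMO of partner B to the LUMO of partner A at B3LYP-D3(BJ)/def2-SVP, 7.5 eV.

A note on conventions before any charges: charges are IAO charges and bond orders are Wiberg bond orders in the IAO basis, at B3LYP-D3(BJ)/def2-SVP. At the saddle point, partner A has given up 0.31 e of charge at the transition state, and partner B has taken up 0.31 e of charge at the transition state.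

Reshaping each partner for the saddle point has a cost: the electronic distortion energy of partner B at B3LYP-D3(BJ)/def2-SVP in the gas phase, 7.7 kcal/mol, is larger than that of partner A, 5.8 kcal/mol. Set against that stands an electronic interaction energy of -22.8 kcal/mol between the two distorted partners at the transition state at B3LYP-D3(BJ)/def2-SVP in the gas phase.

On to the geometry of the two new bonds. The optimised structure has C3-C8 at 2.27 Å at the transition state. The forecast of 2.70 Å for C3-C8 came out 0.43 Å too long. The other new bond shows C1-C6 at 2.77 Å. The forecast of 2.20 Å for C1-C6 came out 0.57 Å too short. For comparison, the product has C3-C8 at 1.52 Å at the product end of the path and C1-C6 at 1.50 Å.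

How far have the bonds come? The computed structure carries a C3-C8 bond order of 0.28 at the transition state and a C1-C6 bond order of 0.11. C3-C8 has covered 25% of the way to its product bond order, and C1-C6 has covered 10% of the way to its product bond order. The two forming bonds have made 17% of their change in bond order on average. Turning to the bonds around N9 and between C8 and C6, the saddle point has a C3-N9 bond order of 1.29, a C8-C6 bond order of 2.46 and a C1-N9 bond order of 1.40.

And the course of the path? The path runs in one stage. The saddle point has a synchronicity of 0.56 at the transition state, and along the path C1-C6 lags behind C3-C8.

Last question, the place of the saddle point along the path. The blind forecast that the transition state would be early holds: the transition state is early.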